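`C[C:7]#[N+:1][O-:2].COC[C:3]#[N:5]>>COC[c:3]1[o:2][n:1][c:7](C)[n:5]1`

`C=C[C:7]#[N+:1][O-:2].COC[C:3]#[N:5]>>C=C[c:7]1[n:1][o:2][c:3](COC)[n:5]1`

The two reactions shown share their class: either one, taken from left to right as drawn, is a 1,3-dipolar cycloaddition of a nitrile oxide to a cyano group.

In both the methyl member and the vinyl member, the left-hand side is two molecules and the right-hand side is one. The cyano partner is the same molecule in both: C3 triple-bonded to N5, with a methoxymethyl group on C3. The other partner is a nitrile oxide, with C7 triple-bonded to N1, O2 on N1, a formal plus charge on N1 and a formal minus charge on O2. The right-hand side is a neutral five-membered ring, running C3, O2, N1, C7, N5 and back to C3. New on the right-hand side: C7-N5 and O2-C3, two bonds that the left-hand side does not have. No bond between labelled atoms is gone, but C7-N1 and N5-C3, drawn triple on the left-hand side, are drawn double in the ring. The one changed group: a methyl group on C7 in the methyl member, a vinyl group on C7 in the vinyl member. On the left-hand side it sits on the nitrile oxide carbon, on the right-hand side on the ring carbon between N1 and N5. On each side it is bonded directly to C7, an atom whose bonds change.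

The four reaction energies are computed at B3LYP-D3(BJ)/def2-SVP for the gas phase; a reaction energy is, for both members, the difference between the separate, relaxed molecules of the two sides, left-hand side subtracted from right-hand side; lower means further towards the negative; at 1.0 kcal/mol or less apart, two reaction energies are too close to call; structures are not part of the comparison: reactants and products are those of B3LYP-D3(BJ)/def2-SVP, and so are the harmonic frequencies; each free energy is that of ideal gases at 1 atm and 298.15 K; two molecules end as one in both reactions: translation and rotation are given up for vibration, a loss of entropy that the free energy counts and the electronic energy does not. Taken in electronic energy, the reaction energy is -55.6 kcal/mol in the methyl member's case and -55.6 kcal/mol in the vinyl member's, one and the same value to the tenth: no lower member is named. The methyl member's reaction energy in free energy amounts to -39.1 kcal/mol, the vinyl member's to -37.8 kcal/mol: a difference of 1.3 kcal/mol, and the methyl member lies lower. The vinyl member's reaction energy less the methyl member's equals the energy of an exchange on paper, in which the vinyl member's reaction runs forwards and the methyl member's backwards. The step from electronic energy to free energy changes the reaction energy of the methyl member by +16.5 kcal/mol and that of the vinyl member by +17.8 kcal/mol; that takes the difference from 0.0 kcal/mol to +1.3 kcal/mol: a change of 1.3 kcal/mol. Within the class (60 counted pairs from 45 reactions), one reaction energy shifts by 17.7 kcal/mol and a pair's difference by 0.5 kcal/mol (median sizes); in eight pairs out of ten the difference changes by 1.3 kcal/mol at most; 39 pairs can be ranked in electronic energy, and in free energy the ranking is unchanged in 31, reversed in none and lost, as too close, in 8; the pairs counted for the class include this pair. In the case of one more pair from this class, carry the difference in electronic energy over unchanged; eight times out of ten the difference in free energy lies within 1.3 kcal/mol of that; the lower member stays the lower in 31 of 39 pairs that can be ranked; one reaction energy alone shifts by 17.7 kcal/mol in the median, at least double the 0.5 kcal/mol of a difference; whether the harmonic treatment is right in itself, these counts do not say. The rule, applied to this pair, misses by 1.3 kcal/mol, within the 1.3 kcal/mol allowed; and a ranking is possible in free energy (the methyl member lower) but not in electronic energy.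

How often such an estimate holds was counted on some computed cases of the class; for further cases it may hold less often.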